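Both reactants, `[CH2:2]=[C:4](C)[O:9][CH2:6]/[CH:1]=[CH:3]/C(C)=O` and `[CH2:2]=[C:4](C)[O:9][CH2:6]/[CH:1]=[CH:3]/C(=O)C(F)(F)F`, are drawn as ethers in which O9 joins two unsaturated fragments. On one side of O9 stands C4, which bears a methyl group and a double bond to the methylene end C2. On the other side stands the methylene C6, joined to C1, and C1 carries a double bond to C3. The two molecules differ at one place, the group on C3: an acetyl group in one member and a trifluoroacetyl group in the other. The products are `[CH2:6]=[CH:1][C@@H:3]([CH2:2][C:4](C)=[O:9])C(C)=O` and `[CH2:6]=[CH:1][C@@H:3]([CH2:2][C:4](C)=[O:9])C(=O)C(F)(F)F`. Reading the two sides of the reaction, C2-C3 forms and O9-C6 breaks, C4-O9 and C6-C1 each rise to a double bond, and C2-C4 and C1-C3 each drop to a single bond. The varied group thus sits directly on an atom that gains a bond. Its carbonyl carbon is bonded to C3, and the methyl hydrogens or the three fluorine atoms stand on the carbon beyond it. The reacting atoms C4, C2, C3, C1, C6 and O9 form a ring of six atoms at the transition state, a boat, with the carbonyl group on C3 turned s-cis to the C1-C3 bond.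

From these structures the forecaster reasoned that C2 would approach C3 in a Michael-type manner, mistaking the enone's α carbon C3 for the Michael acceptor site, which is the β carbon C1. It expected the vinyl ether fragment to act as the electron-rich partner and the allyl fragment as the electron-poor one. The forecaster argued that the trifluoromethyl group would pull electron density from C3 and from the carbonyl far more strongly than a methyl group. A trifluoromethyl ketone should then be the better acceptor and should stabilize the partial negative charge developing on the allyl piece. The forecaster concluded that the trifluoroacetyl member would have the lower barrier, and it also guessed the size of the gap.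

What follows is electronic energy at ωB97M-V/def2-TZVP on geometries from B3LYP-D3(BJ)/def2-SVP in the gas phase wherever nothing else is named, with each barrier counted from the reactant at its lowest located minimum. The blind forecast that the trifluoroacetyl member would have the lower barrier does not hold: the barrier in electronic energy above the reactant at its lowest located minimum at ωB97M-V/def2-TZVP//B3LYP-D3(BJ)/def2-SVP in the gas phase for the trifluoroacetyl member, 37.5 kcal/mol, is higher than that for the acetyl member, 36.2 kcal/mol. As for the size of the gap, the blind forecast of 2.5 kcal/mol for the gap by which the trifluoroacetyl member would lie below the other, both barriers taken in electronic energy above the reactant at its lowest located minimum at ωB97M-V/def2-TZVP//B3LYP-D3(BJ)/def2-SVP in the gas phase, came out 3.8 kcal/mol too large. With the one group on C3 exchanged, the barrier in electronic energy above the reactant at its lowest located minimum at ωB97M-V/def2-TZVP//B3LYP-D3(BJ)/def2-SVP in the gas phase of the trifluoroacetyl member lies 1.3 kcal/mol above that of the acetyl member.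

The transition states come next. Bond orders are Wiberg bond orders in the IAO basis and charges are IAO charges, at B3LYP-D3(BJ)/def2-SVP. The varied group stands on C3, and C3 is the atom at which the new bond forms. The bond to ask about is C2-C3, and then the breaking bond O9-C6. At the transition state of the acetyl member, O9-C6 is further along than C2-C3, and at the transition state of the trifluoroacetyl member, O9-C6 is further along than C2-C3. Turning to the two bonds and to the charges on four ring atoms, the two members are about the same in the share of its change in bond order that C2-C3 has made, the share of its change in bond order that O9-C6 has made, the charge on C2, the charge on O9, the charge on C6 and the charge on C3, all at the transition state. As to where the saddle point lies between reactant and product, the transition state is central in both members.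

The step ends in the open-chain diketones, and the reaction energy in electronic energy between the separate, relaxed molecules of the two sides at ωB97M-V/def2-TZVP//B3LYP-D3(BJ)/def2-SVP in the gas phase for the acetyl member, -20.2 kcal/mol, is lower than that for the trifluoroacetyl member, -17.3 kcal/mol. Returning to the barriers, the barrier in electronic energy above the reactant at its lowest located minimum at B3LYP-D3(BJ)/def2-SVP in the gas phase for the acetyl member, 29.2 kcal/mol, and that for the trifluoroacetyl member, 30.0 kcal/mol, are about the same.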